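Student: How close can somebody come to this methyl shift from the drawn structures alone, and where does such an estimate land?

The forecaster could see the two drawings, the list of bonds that change, the method and the medium. It could see no energy, no distance and no bond order. The reactant is `[H]/[O+]=[C:3](\[C-:5]=[NH+:1]\[CH2-:2])[CH3:6]` and the product is `O[C:3]#[C:5][NH:1][CH2:2][CH3:6]`. In the reactant the methyl carbon C6 is bonded to C3, which also bears the protonated oxygen. C3 is joined to C5, C5 to N1, and N1 to the terminal methylene carbon C2. The drawing puts positive formal charges on the oxygen and on N1, and negative ones on C5 and C2. In the product no formal charge is drawn. C6 sits on C2 as the end of an ethyl group on nitrogen, and C3 and C5 share a triple bond with a hydroxyl group on C3. Between the two drawings C6-C3 breaks and C2-C6 forms. The atoms C6, C3, C5, N1 and C2 make up a ring of five atoms at the transition state.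

Now the reasoning from these drawings. The forecaster reasoned that C2 should act as a strong nucleophile toward the methyl group. It reasoned that C3 should let the methyl group go readily, since the electron pair left there would be taken up at once by the growing triple bond to C5. The forecaster pictured the methyl carbon shared between C3 and C2 in the five-membered arrangement. Both partial bonds were expected to be long and roughly equal, with the forming bond expected to be somewhat the longer of the two. The forecaster judged that both bonds would be about equally made and unmade, so it expected a central transition state. On the energy, the forecaster argued that breaking a carbon-carbon single bond should cost real energy even with a strong driving force, so it expected a barrier of middling height.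

Then the calculated geometry. At the saddle point the calculation gives lengths of 2.07 Å for C6-C3 and 2.13 Å for C2-C6 at the transition state. A word on terms comes next: by bond order is meant the Wiberg bond order in the IAO basis, by charge the IAO charge, at B3LYP-D3(BJ)/def2-SVP on the data set's geometries. The calculation gives C6-C3 with a bond order of 0.47 at the transition state and C2-C6 with a bond order of 0.49. On the share of each change: C6-C3 stands at 53% of its change in bond order, and C2-C6 stands at 47% of its change in bond order. The neighbouring bonds of the ring show C2-N1 with a bond order of 1.30 and C3-C5 with a bond order of 2.07. For the charges the calculation gives C6 with a charge of -0.48 e, C2 with a charge of -0.15 e and C3 with a charge of 0.14 e.

For the energies a convention is needed: the level is B3LYP-D3/TZVP in the gas phase and the energies are given in electronic energy, unless something else is named; a barrier is counted from the reactant as the data set optimised it on its own. The energies are the RGD1 data set's own, at B3LYP-D3/TZVP; the set assigned the saddle point to this reaction with a trained classifier and reports no path followed from it at a DFT level; bond orders and charges are ours, at B3LYP-D3(BJ)/def2-SVP on the data set's geometries. The data set lists this step in the opposite direction: the side told here as the reactant is the one that it lists as the product, and the barrier told here is counted from the data set's own energies of the saddle point and of that side. For the climb the calculation gives a barrier in electronic energy at B3LYP-D3/TZVP in the gas phase (above the reactant as the data set optimised it on its own) that comes to 62.0 kcal/mol. Between the two sides it gives a reaction energy of -12.1 kcal/mol in electronic energy at B3LYP-D3/TZVP in the gas phase (between the molecules of the two sides, each as the data set optimised it on its own). For the way back it gives a reverse barrier in electronic energy at B3LYP-D3/TZVP in the gas phase (above the product as the data set optimised it on its own) that comes to 74.1 kcal/mol.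

That leaves the verdicts, item by item. On the breaking bond: the blind forecast of 2.05 Å for C6-C3 at the transition state is 0.02 Å shorter than the calculated value and counts as a hit. On the forming bond: the forecast of 2.20 Å for C2-C6 is 0.07 Å longer than the calculated value and counts as a hit. On the place of the saddle point: the blind forecast that the transition state would be central holds: the saddle point is central. On the barrier: the blind forecast of 25.0 kcal/mol for the barrier in electronic energy at B3LYP-D3/TZVP in the gas phase (above the reactant as the data set optimised it on its own) lies 37.0 kcal/mol under the calculated value.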